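What barrier and what transition state belong to the step `C[BH-:4](C)[N+:7](c1cc(F)cc(F)c1)=[CH2:3]>>C[B:4](C)[N:7](c1cc(F)cc(F)c1)[CH3:3]`?

The forecaster thought of the reactant as a pair of opposite charges on neighbouring atoms. B4 carries two methyl groups and H4 and is bonded to N7, and N7 carries the difluorophenyl ring and a double bond to the methylene carbon C3. As drawn, H4-C3 forms, B4-H4 breaks, and C3-N7 drops to a single bond. As drawn, from left to right, this step is a hydride shift from boron to carbon in the Lewis adduct of a borane and an imine. The step starts from the Lewis adduct of the borane and the imine, and the B-N bond stays; this calculation treats that adduct alone, in the gas phase.

The forecaster reasoned that the driving force would be large. It argued that both charges would vanish and that a strong carbon-hydrogen bond would form. It reasoned that the nitrogen lone pair would give the product extra stabilization by donating into the empty boron orbital. It expected the two methyl groups to make the boron a willing hydride donor. The forecaster thought that the difluorophenyl ring would make C3 more electrophilic and lower the barrier further. The forecaster judged that the main cost would come from the constrained geometry of the shift, with the hydride bending toward C3 and the angle at N7 closing. The forecaster concluded that so exothermic a step should have an early transition state. It expected B4-H4 to be stretched at that point and H4-C3 to be still long. From this the forecaster inferred a figure for the barrier and one for each of these two distances.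

The calculation locates a saddle point with a single imaginary frequency of 394i cm-1. Of the stretching of the two forming and breaking bonds in the imaginary mode, H4-C3 makes up 98%.

Unless something else is named, an energy here is a free energy (low modes after Grimme, 1 M) at ωB97M-V/def2-TZVP on geometries from B3LYP-D3(BJ)/def2-SVP in the gas phase, and a barrier is counted from the reactant at its lowest located minimum. Reactant and product differ by a reaction energy of -38.4 kcal/mol in free energy (low modes after Grimme, 1 M) between the separate, relaxed molecules of the two sides at ωB97M-V/def2-TZVP//B3LYP-D3(BJ)/def2-SVP in the gas phase. For the climb itself the calculation has a barrier in free energy (low modes after Grimme, 1 M) above the reactant at its lowest located minimum at ωB97M-V/def2-TZVP//B3LYP-D3(BJ)/def2-SVP in the gas phase that comes to 22.3 kcal/mol. The blind forecast of 19.0 kcal/mol for the barrier in free energy (low modes after Grimme, 1 M) above the reactant at its lowest located minimum at ωB97M-V/def2-TZVP//B3LYP-D3(BJ)/def2-SVP in the gas phase was 3.3 kcal/mol too low.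

Now the geometry of the saddle point. The bond that breaks starts from B4-H4 at 1.23 Å at the reactant end of the path and reaches B4-H4 at 1.26 Å at the transition state. The forecast of 1.35 Å for B4-H4 was 0.09 Å too long, which counts as a hit. For the bond that forms, the path ends with H4-C3 at 1.10 Å at the product end of the path, and the optimised saddle point has H4-C3 at 1.93 Å at the transition state. The forecast of 1.50 Å for H4-C3 was 0.43 Å too short.

By bond order is meant the Wiberg bond order in the IAO basis, by charge the IAO charge, at B3LYP-D3(BJ)/def2-SVP. The two bonds to the migrating hydrogen show an H4-C3 bond order of 0.10 at the transition state and a B4-H4 bond order of 0.78. Around N7 the computed structure has a C3-N7 bond order of 1.53 and a B4-N7 bond order of 0.45. Along the path the bonds change in one stage. The remaining question is how far the step has come at the saddle point. H4-C3 stands at 10% of its change in bond order at the transition state, and B4-H4 stands at 17% of its change in bond order. On average the two forming and breaking bonds stand at 14% of their change in bond order. The blind forecast that the transition state would be early holds: the saddle point is early.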